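Question: in `C[B:4](C)[C@@H:6]1[CH:9]=[CH:1][C:3](c2ccc(Br)cc2)=[CH:5]1>>C[B:4](C)[C@H:9]1[CH:6]=[CH:5][C:3](c2ccc(Br)cc2)=[CH:1]1`, with B4-C9 to be made and B4-C6 to be broken, what does the ring of the reactant become, and what does each reacting atom bear?

The step drawn here, read from left to right, is a [1,5]-sigmatropic shift of a boryl group around a cyclopentadiene ring. The two sides of this step are mirror images of one molecule, which a drawing without stereo marks does not show: the step is degenerate.

The reactant has a five-membered carbon ring of C6, C9, C1, C3 and C5. C6 is its saturated ring atom: it bears one hydrogen and boron B4, and B4 carries two methyl groups, which gives boron three bonds as drawn. The ring double bonds lie between C9 and C1 and between C3 and C5. C3 carries a phenyl ring with bromine para to the point of attachment, and C9, C1 and C5 each bear one hydrogen. C9 is a direct ring neighbour of C6, and C5 is the other one. B4-C6 breaks and B4-C9 forms, which takes boron to the adjacent ring carbon. In the ring, C6-C5 rises to a double bond and C1-C3 rises to a double bond, while C9-C1 drops to a single bond and C3-C5 drops to a single bond. The product has C9 as its saturated ring atom, bearing B4 and one hydrogen, and C6 is now a doubly bonded ring carbon with one hydrogen.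

Counted from the reactant at its lowest located minimum: electronic energies, gas phase, geometries from B3LYP-D3(BJ)/def2-SVP throughout. At B3LYP-D3(BJ)/def2-SVP this step's barrier is 4.7 kcal/mol, at B3LYP-D3(BJ)/def2-TZVP 5.6 kcal/mol: a move by +0.9 kcal/mol. Computed alike, 92 steps of its class show a median move of +0.8 kcal/mol; eight of ten are found in the span from +0.3 kcal/mol to +1.5 kcal/mol: this step lies inside that span. The barrier at B3LYP-D3(BJ)/def2-SVP with the class's median added came within 0.7 kcal/mol of the barrier at B3LYP-D3(BJ)/def2-TZVP in eight of ten or more of these steps: allow for as much on a next step of the class. Taken as it is, this step's barrier at B3LYP-D3(BJ)/def2-SVP misses the one at B3LYP-D3(BJ)/def2-TZVP by 0.9 kcal/mol; once the median is added the distance is 0.1 kcal/mol (the sum: 5.5 kcal/mol): within the allowance. The 92 steps counted do not include this step.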